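I start with what is drawn. The reactant is `c1coc([C@@H:4]([CH:6]=[CH2:2])[O:5][C:7]#[N:3])c1`. C4 is a stereocentre that carries three groups: a furan ring, a vinyl group made of C6 and C2, and the oxygen O5 of a cyanate group. O5 is bonded to C7, and C7 holds a triple bond to N3. N3 is the free end of that chain. C2 is the free end of the vinyl group.

The product is `c1coc(/[CH:4]=[CH:6]/[CH2:2][N:3]=[C:7]=[O:5])c1`. Now I compare bond by bond. N3-C2 forms. O5-C4 breaks. C4-C6 rises to a double bond, which now stands next to the furan ring. C6-C2 drops to a single bond. C7-O5 rises to a double bond, and N3-C7 drops to a double bond, which leaves an isocyanate group on the methylene carbon C2. I count the reacting atoms around: C4, C6, C2, N3, C7, O5. At the transition state they form a ring of six atoms. One molecule goes in, one comes out.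

How high is the saddle point? From which minimum do I count? What do other levels give on the same geometries? What does a continuum solvent do to the climb?

I fix the convention before I quote anything: unless something else is named, an energy here is an electronic energy at ωB97M-V/def2-TZVP on geometries from B3LYP-D3(BJ)/def2-SVP in the gas phase, and a barrier is counted from the reactant at its lowest located minimum. On that footing the calculation finds a 12.3 kcal/mol barrier in electronic energy above the reactant at its lowest located minimum at ωB97M-V/def2-TZVP//B3LYP-D3(BJ)/def2-SVP in the gas phase.

Next, the starting point. The path from the saddle point ends in a minimum of its own on the reactant side. Counted from there, the same saddle point shows a 12.7 kcal/mol barrier in electronic energy above the minimum at the reactant end of the path at ωB97M-V/def2-TZVP//B3LYP-D3(BJ)/def2-SVP in the gas phase.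

Next, the level. I keep the structures and change only the method: on the geometries optimised at B3LYP-D3(BJ)/def2-SVP, the saddle point's and those of the minima on both sides, the barrier in electronic energy above the reactant at its lowest located minimum in the gas phase comes to 6.6 kcal/mol at B3LYP-D3(BJ)/def2-SVP, 5.1 kcal/mol at B3LYP-D3(BJ)/6-31G(d), 10.5 kcal/mol at ωB97X-D/6-311+G(d,p), 10.8 kcal/mol at ωB97X-D/def2-TZVP and 12.3 kcal/mol at ωB97M-V/def2-TZVP. I take the shifts against the geometry's own level one at a time. Going from B3LYP-D3(BJ)/def2-SVP to B3LYP-D3(BJ)/6-31G(d)//B3LYP-D3(BJ)/def2-SVP, in electronic energy in the gas phase, lowers the barrier, counted from the reactant at its lowest located minimum, by 1.5 kcal/mol. Going from B3LYP-D3(BJ)/def2-SVP to ωB97X-D/6-311+G(d,p)//B3LYP-D3(BJ)/def2-SVP, in electronic energy in the gas phase, raises the barrier, counted from the reactant at its lowest located minimum, by 3.9 kcal/mol. Going from B3LYP-D3(BJ)/def2-SVP to ωB97X-D/def2-TZVP//B3LYP-D3(BJ)/def2-SVP, in electronic energy in the gas phase, raises the barrier, counted from the reactant at its lowest located minimum, by 4.2 kcal/mol.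

The medium comes at the end. For toluene there are two continuum models. Going from the gas phase to a conductor-like polarizable continuum model of toluene at B3LYP-D3(BJ)/def2-SVP, in electronic energy, lowers the barrier, counted from the reactant at its lowest located minimum, by 2.4 kcal/mol. Going from the gas phase to the SMD (solvation model based on density) continuum model of toluene at B3LYP-D3(BJ)/def2-SVP, in electronic energy, lowers the barrier, counted from the reactant at its lowest located minimum, by 2.8 kcal/mol. Then acetonitrile, with the same two models. Going from the gas phase to a conductor-like polarizable continuum model of acetonitrile at B3LYP-D3(BJ)/def2-SVP, in electronic energy, lowers the barrier, counted from the reactant at its lowest located minimum, by 4.6 kcal/mol. Going from the gas phase to the SMD (solvation model based on density) continuum model of acetonitrile at B3LYP-D3(BJ)/def2-SVP, in electronic energy, lowers the barrier, counted from the reactant at its lowest located minimum, by 5.3 kcal/mol.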